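How far along its path does the saddle point of this step lie, `CC(=O)N[C@:2](C)([CH2:9][CH:6]=[CH2:5])[CH:7]=[CH2:1]>>CC(=O)N/[C:2](C)=[CH:7]/[CH2:1][CH2:5][CH:6]=[CH2:9]`, and does it stand where the other steps of its kind stand?

Start with the bonds that have to be made and broken. One bond forms, C5-C1, and one bond breaks, C9-C2. Four other bonds change their order: C6-C9 rises to a double bond, C2-C7 rises to a double bond, C5-C6 drops to a single bond, and C7-C1 drops to a single bond.

The step drawn here, read from left to right, is a Cope rearrangement.

Now let us read the reactant atom by atom, as you can do from the drawing. Its central atom is C2, a quaternary carbon and, as drawn, a stereocentre. C2 carries four groups: a methyl group, the nitrogen of an acetamide, a vinyl group made up of C7 and C1, and an allyl group made up of C9, C6 and C5. Walk along the carbons that take part and you meet C1, C7, C2, C9, C6 and C5 in that sequence, an open chain of six atoms with a double bond at each end, C1 to C7 at one end and C6 to C5 at the other.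

What sits on those six atoms? C1 and C5 are terminal methylene carbons, C7 and C6 each carry one hydrogen, and C9 is a methylene carbon. The two substituents that lie outside the chain, the methyl group and the amide nitrogen, both stand on C2, which is the neighbour of C7 and C9. The carbonyl of the acetyl group stands on the nitrogen, outside the six reacting atoms.

The product is an open-chain enamide. C2 keeps its methyl group and its nitrogen, and it is now an alkene carbon, doubly bonded to C7. C7 carries one hydrogen and is joined to C1. C1 and C5 are two neighbouring methylene carbons, and C5 is joined to C6, which carries one hydrogen and is doubly bonded to C9, now a terminal methylene carbon.

At the saddle point the reacting atoms form a ring of six atoms, and its shape is a boat.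

Counted from the minimum at the reactant end of the path, the energies are electronic, at B3LYP-D3(BJ)/def2-SVP in the gas phase; how far a bond has come is measured by the share made of its change in Wiberg bond order from end to end of the path.

36.5 kcal/mol up to the saddle point, -4.5 kcal/mol from end to end of the path.

The saddle point has C5-C1 at 2.35 Å (bond order 0.32) and C9-C2 at 2.30 Å (bond order 0.34).

48%: so far, on the mean, the two forming and breaking bonds have come at the saddle point; over 509 steps of the class, computed alike, the median is 49%, and the middle eight tenths run from 47% to 53%: this step lies at the lower edge of that span, within a point of its end.

Halved at the median of their reaction energies, -2.0 kcal/mol, these steps show a median of 48% at the saddle points of the half with the lower reaction energies and of 50% in the other half: in this class the bonds have come less far at the saddle points of the steps with the lower reaction energies; this step is of the half with the lower reaction energies.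

Beside two other classes computed alike, from the most downhill on, each with its median reaction energy and the median of how far the bonds have come at its saddle points: 274 steps of the kind a retro-Diels-Alder loss of dinitrogen from a 3,6-dihydropyridazine to a diene: -31.5 kcal/mol, 38%; 142 steps of the kind a loss of carbon dioxide from a beta-lactone ([2+2] cycloreversion to an alkene): -14.7 kcal/mol, 59%; this step's own class, 509 steps: -2.0 kcal/mol, 49%.

Within 4 points of the median of this step's class: there lie eight of ten or more of its steps, and so much a next step of the class has to allow for; less far the lower that next step's reaction energy. With the geometries unchanged, a better level, ωB97M-V/def2-TZVP, gives this step a barrier of 46.6 kcal/mol.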